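`C/[C:5](C1CC1)=[S+:2]\[O-:6].CC(=O)[C:8]#[CH:4]`

On C5 of `C/[C:5](C1CC1)=[S+:2]\[O-:6]` sit a methyl group and a cyclopropyl group; C5 is doubly bonded to S2, and S2 carries O6. As drawn, S2 bears a formal positive charge and O6 a formal negative charge, and across the C5-S2 double bond the cyclopropyl group stands trans to O6 and the methyl group cis to it. In its partner, `CC(=O)[C:8]#[CH:4]`, C8 and C4 are joined by a triple bond, C8 carries the acetyl group, and C4 carries a hydrogen. Two new bonds form in this step, C5-C4 and O6-C8, so the carbon end of the unit made of C5, S2 and O6 joins the hydrogen-bearing carbon of the triple bond, and its oxygen end joins the acetyl-bearing carbon. In the same step, C5-S2 drops to a single bond and C4-C8 drops to a double bond. The product, `CC(=O)[C:8]1=[CH:4][C@@:5](C)(C2CC2)[S:2][O:6]1`, contains a five-membered ring and carries no formal charges. Its ring atoms, in order, are C8, C4, C5, S2 and O6, and the ring double bond lies between C8 and C4. The acetyl group stays intact on C8, which is now also bonded to O6. C4 keeps its hydrogen. C5 keeps the methyl and cyclopropyl groups and, bonded to C4 and S2 as well, is a stereocentre in the product as drawn. S2 stands in the ring between C5 and O6.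

For this reaction's class there is a card, counted over 43 reactions that we computed ourselves; as drawn, each is a 1,3-dipolar cycloaddition of a sulfine (a thiocarbonyl oxide) to an alkyne, and each has a path that joins its two ends; all of them are computed here along the path that bonds the substituted carbon of the alkyne to the oxygen end of the dipole, and vary in the group trans to the oxygen on the thiocarbonyl S-oxide's methyl-bearing carbon and in the group on the triple bond. The level is ωB97M-V/def2-TZVP//B3LYP-D3(BJ)/def2-SVP in the gas phase, the energies are electronic, and a barrier counts from the separated molecules. On the card the middle eight tenths of the barriers run from 18.5 kcal/mol to 23.8 kcal/mol, around a median of 21.2 kcal/mol. Tried on its own members, each left out in turn, the median of the others misses the calculated barrier by 1.7 kcal/mol on the mean; 60% of these estimates lie within two kcal/mol. Left out in its turn, this reaction is given 21.3 kcal/mol. The calculation gives a barrier of 19.7 kcal/mol. That lies inside the span of the card's middle eight tenths. The estimate came out 1.6 kcal/mol too high, a miss about as large as the card's mean error of 1.7 kcal/mol. At the saddle point, C5-C4 measures 2.06 Å to 2.26 Å in eight of ten of the card's reactions, 2.13 Å by the card's estimate and 2.11 Å in the calculation; O6-C8 measures 2.08 Å to 2.44 Å in eight of ten of the card's reactions, 2.28 Å by the card's estimate and 2.28 Å in the calculation. By how far its bonds have changed, this is an early transition state.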